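The nitrile oxide `C[C:1]#[N+:5][O-:8]` has a methyl group on C1, and C1 is triply bonded to N5, which carries O8 with its formal negative charge. The alkyne `COB(OC)[C:7]#[CH:4]` has a dimethoxyboryl group on C7 and a hydrogen on C4. Boron therefore stands right next to one carbon of the triple bond, and the methyl group right next to the carbon end of the other partner. A five-membered ring can close in two ways, each forming two new bonds. On the path named substituted carbon at carbon, C1-C7 and O8-C4 form: `C[C:1]#[N+:5][O-:8].COB(OC)[C:7]#[CH:4]>>COB(OC)[c:7]1[c:1](C)[n:5][o:8][cH:4]1`. The carbons that bear the methyl group and the boron end up adjacent in `COB(OC)[c:7]1[cH:4][o:8][n:5][c:1]1C`. On the path named substituted carbon at oxygen, C1-C4 and O8-C7 form: `C[C:1]#[N+:5][O-:8].COB(OC)[C:7]#[CH:4]>>COB(OC)[c:7]1[o:8][n:5][c:1](C)[cH:4]1`. Here boron ends up on the ring carbon bonded to O8, as drawn in `COB(OC)c1cc(C)no1`. Every atom of the two partners stays in the product, and neither triple bond remains as drawn.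

From the structures alone, the empty orbital on boron should pull electron density out of the triple bond. That pull should make C4 the more electrophilic alkyne carbon. The forecaster reasoned that O8 would pair with C4 and C1 with C7. That pairing would give the substituted carbon at carbon path. The forecaster thought that the methyl group and the boron ester side by side on that path would cost a little. A weak contact between O8 and the empty boron orbital might help the substituted carbon at oxygen path. The forecaster judged that the polarization would outweigh these effects. The forecaster expected that the substituted carbon at carbon path would have the lower barrier.

What follows is electronic energy at ωB97M-V/def2-TZVP on geometries from B3LYP-D3(BJ)/def2-SVP in the gas phase, with each barrier counted from the separated molecules, wherever nothing else is named. On the barriers, the blind forecast that the substituted carbon at carbon path would have the lower barrier does not hold: the barrier in electronic energy above the separated molecules at ωB97M-V/def2-TZVP//B3LYP-D3(BJ)/def2-SVP in the gas phase on the substituted carbon at carbon path, 11.9 kcal/mol, and that on the substituted carbon at oxygen path, 11.7 kcal/mol, are about the same.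

At each transition state the reacting atoms form a ring of five atoms. Bond orders are Wiberg bond orders in the IAO basis, at B3LYP-D3(BJ)/def2-SVP. Attention now moves to the forming bonds at each saddle point. One saddle point shows 2.26 Å for C1-C7 and 2.19 Å for O8-C4 at the transition state of the substituted carbon at carbon path. At the transition state of the substituted carbon at carbon path, O8-C4 and C1-C7 are about equally far along. The other saddle point has 2.14 Å for C1-C4 and 2.52 Å for O8-C7 at the transition state of the substituted carbon at oxygen path.

How far apart do the two barriers lie? The barrier in electronic energy above the separated molecules at ωB97M-V/def2-TZVP//B3LYP-D3(BJ)/def2-SVP in the gas phase of the substituted carbon at oxygen path and that of the substituted carbon at carbon path lie 0.2 kcal/mol apart, which counts as about the same. The substituted carbon at oxygen path and the substituted carbon at carbon path lie too close to name a winner.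

What distinguishes the two transition states? The balance between the two forming bonds is one question: the synchronicity at the transition state of the substituted carbon at carbon path, 0.99, is larger than that at the transition state of the substituted carbon at oxygen path, 0.72. Their overall progress is another: the mean share of their change in bond order that the two forming bonds have made at the transition state of the substituted carbon at carbon path, 21%, and that at the transition state of the substituted carbon at oxygen path, 18%, are about the same, and the transition state is early in both paths. The products come next: the reaction energy in electronic energy between the separate, relaxed molecules of the two sides at ωB97M-V/def2-TZVP//B3LYP-D3(BJ)/def2-SVP in the gas phase on the substituted carbon at carbon path, -80.8 kcal/mol, and that on the substituted carbon at oxygen path, -80.1 kcal/mol, are about the same. The geometries' own level gives a second pair of barriers: the barrier in electronic energy above the separated molecules at B3LYP-D3(BJ)/def2-SVP in the gas phase on the substituted carbon at oxygen path, 6.5 kcal/mol, is lower than that on the substituted carbon at carbon path, 8.3 kcal/mol.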